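Which bonds have to change in `CC(C)O[C@@H:4]1[CH2:3][C:9](=O)[CH2:6]1>>CC(C)O[CH:4]=[CH2:6].O=[C:9]=[CH2:3]`?

C3-C4 and C6-C9 have to break, while C3-C9 and C4-C6 each rise to a double bond. The step drawn here, read from left to right, is a [2+2] cycloreversion of a cyclobutanone to a ketene and an alkene.

The reactant, `CC(C)O[CH:4]1[CH2:3][C:9](=O)[CH2:6]1`, has one four-membered ring, which runs from C4 through C3 to C9, on to C6 and back to C4. C9 is the carbonyl carbon of the ring. C3 and C6 are methylene carbons, and each of them stands between C9 and C4. C4 carries one hydrogen and the oxygen of an isopropoxy group, which makes it the one substituted ring carbon. The product side has two separate molecules. One is the ketene, `[CH2:3]=[C:9]=O`, made up of the methylene carbon C3, the carbon C9 and the carbonyl oxygen. The other is the alkene, `[CH2:6]=[CH:4]OC(C)C`, an isopropyl vinyl ether, with the isopropoxy group on C4 and C6 as its methylene end.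

The two levels differ in how the energy is computed, not in the structures: the geometries are those of B3LYP-D3(BJ)/def2-SVP; all energies are electronic energies in the gas phase; each reaction energy is taken between the separate, relaxed molecules of the two sides. At B3LYP-D3(BJ)/def2-SVP this step's reaction energy is 23.0 kcal/mol; at B3LYP-D3(BJ)/def2-TZVP it is 17.0 kcal/mol: the reaction energy shifts by -6.0 kcal/mol. Over 53 counted steps of this class, the median shift is -6.6 kcal/mol, with eight of ten between -7.3 kcal/mol and -6.1 kcal/mol; this step is among those counted and lies over that span. With a further step of this class in hand, take 6.6 kcal/mol off its reaction energy at B3LYP-D3(BJ)/def2-SVP to estimate the one at B3LYP-D3(BJ)/def2-TZVP, give or take 0.7 kcal/mol, as far as that span reaches from the median; that margin is on the change of level alone. Applied to this step, the rule turns 23.0 kcal/mol into 16.4 kcal/mol (less 6.6 kcal/mol), where B3LYP-D3(BJ)/def2-TZVP gives 17.0 kcal/mol, 0.6 kcal/mol away, inside the margin; since the margin is the span's longer side, a step beyond the end nearer the median can still lie inside it.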